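A: Start with what is drawn. The reactant is `[CH2:5]=[CH:1][O:7][CH2:8][C:3](=[CH2:2])CC#N`. O7 links a vinyl group, C1 and C5, to the methylene C8. C8 hangs on C3, and C3 carries a terminal methylene, C2, and a cyanomethyl group.

B: So the cyanomethyl group sits on the middle carbon of the allyl part, not on an atom that gets a new partner. Which bonds change?

A: C5-C2 forms and O7-C8 breaks. C1-O7 rises to a double bond, and so does C8-C3. C5-C1 drops to a single bond, and C3-C2 likewise. The product is the aldehyde `C=C(CC#N)CCC=O`.

B: And the shape at the saddle point?

A: The reacting atoms form a ring of six, in a boat.

B: What would one say from the structures alone?

A: The forecaster reasoned that a shift over such a cyclic arrangement would pass a single barrier with no intermediate. It thought the cyanomethyl group was remote from the reacting ends, so it expected no great effect of it on height or timing. The forecaster judged that the boat should cost extra over a chair, and it guessed the barrier accordingly. On timing, the forecaster argued that the developing carbonyl would pull the oxygen away from C8 readily, so the cleavage should run ahead of the carbon-carbon closure. For the saddle point it expected both bonds to be partly changed, a central position.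

B: Then follow the path. Conventions?

A: For the energies, unless something else is named, an energy here is an electronic energy at B3LYP-D3(BJ)/def2-SVP in the gas phase, and a barrier is counted from the minimum at the reactant end of the path. For the bonds, the bond orders are of Wiberg's kind, in the IAO basis.

B: Take a point on the way up. Where do the two ends C5 and C2 stand, and what is left between O7 and C8?

A: 27% into the stretch of the path in which the bonds change, the electronic energy at B3LYP-D3(BJ)/def2-SVP in the gas phase stands at 28.8 kcal/mol above the minimum at the reactant end of the path; C5-C2 is 2.51 Å long (bond order 0.16), O7-C8 is 1.76 Å long (0.64).

B: How high is the top?

A: The path crests with a barrier of 31.9 kcal/mol in electronic energy above the minimum at the reactant end of the path at B3LYP-D3(BJ)/def2-SVP in the gas phase. On the same geometry a second functional yields a barrier of 37.0 kcal/mol in electronic energy above the minimum at the reactant end of the path at ωB97M-V/def2-TZVP//B3LYP-D3(BJ)/def2-SVP in the gas phase.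

B: Against the estimate?

A: The blind forecast of 35.0 kcal/mol for the barrier in electronic energy above the minimum at the reactant end of the path at B3LYP-D3(BJ)/def2-SVP in the gas phase was 3.1 kcal/mol too high.

B: Where on the path does the top lie?

A: The transition state comes at 42% of the stretch of the path in which the bonds change. Regarding its position, the blind forecast that the transition state would be central holds: judged by how far the bond changes have come, the transition state is central.

B: Now the far side. I want the same two distances once the energy is past its maximum.

A: 76% into the stretch of the path in which the bonds change, the electronic energy at B3LYP-D3(BJ)/def2-SVP in the gas phase stands at 18.5 kcal/mol above the minimum at the reactant end of the path; C5-C2 is 1.97 Å long (bond order 0.75), O7-C8 is 2.24 Å long (0.11).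

B: Is there any stop between the ends?

A: On the profile's form, the blind forecast that the path would run in one stage holds: the path runs in one stage.

B: And the two bonds at the saddle point itself?

A: There, at the transition state, O7-C8 is further along than C5-C2. Over the whole stretch, O7-C8 reaches half of its change at 39% of the stretch of the path in which the bonds change, and C5-C2 reaches half of its change at 55% of that stretch.

B: Does that decide the sequence?

A: As to the sequence, the blind forecast that O7-C8 would change before C5-C2 along the path has the numbers leaning for it: they put O7-C8 ahead, though not by enough on every measure for a firm call.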